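Before any calculation, the forecaster's first thought on seeing these structures was about the diazo unit: which of its two end atoms would reach out hardest? Here is the step as drawn: `CC[CH:4]=[N+:1]=[N-:7].CC(C)[C:2]#[C:9]C>>CC[C@@H:4]1[N:1]=[N:7][C:9](C)=[C:2]1C(C)C`. As drawn, from left to right, this step is a 1,3-dipolar cycloaddition of a diazo compound to an alkyne. Partner A is `CC[CH:4]=[N+:1]=[N-:7]`, which bears N1, C4 and N7, and partner B is `C[C:9]#[C:2]C(C)C`, which bears C2 and C9.

Read the drawing with me. In partner A, C4 carries an ethyl group and one hydrogen, N1 stands in the middle, and N7 is the terminal atom. In partner B, C2 carries the isopropyl group and C9 carries the methyl group. What must change? Two bonds form, C4-C2 and N7-C9, and they close a ring of five atoms: C4, N1, N7, C9 and C2. C4-N1 is drawn double on the left and single on the right, while C2-C9 is drawn triple on the left and double on the right.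

What would you say with nothing but this drawing? Follow the reasoning step by step. The forecaster reasoned that the diazo unit would act as a nucleophilic dipole. It reasoned that C4 should carry the largest coefficient of the high-lying occupied orbital. It expected the bond at C4 to be the shorter forming bond at the transition state, since the nitrogen end should be less nucleophilic and the alkyne should still be close to linear. It guessed one length for C4-C2 and a longer one for N7-C9.

And the height of the barrier? The forecaster judged that the alkyl groups on the alkyne would do nothing to lower its acceptor orbital. It expected only a modest electronic match, and it expected a barrier above that of an electron-poor alkyne. It also expected the ethyl group on C4 and the isopropyl group on C2 to push the barrier up further. The forecaster guessed one figure for that barrier, counted from the complex of the two partners. How far along would the transition state be? The forecaster concluded that it would be early, since the alkyne should have bent only partway.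

Now you leave the drawing and turn to the calculation. The path has a single stage, and the saddle point has a single imaginary frequency of 424i cm-1.

What are the two forming bonds doing there? The optimised structure has C4-C2 measuring 2.30 Å at the transition state. The forecast of 2.25 Å for C4-C2 turned out 0.05 Å too short, which counts as a hit. The calculation has N7-C9 measuring 2.32 Å. The forecast of 2.45 Å for N7-C9 turned out 0.13 Å too long, which counts as a hit. The product then has C4-C2 measuring 1.51 Å at the product end of the path and N7-C9 measuring 1.44 Å. Now watch the motion across the saddle point: C4-C2 makes up 59% of the stretching of the two forming bonds in the imaginary mode, and N7-C9 makes up 41% of the stretching of the two forming bonds in the imaginary mode.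

Next, look at the bonding at that point. By bond order is meant the Wiberg bond order in the IAO basis, by charge the IAO charge, at B3LYP-D3(BJ)/def2-SVP. The bond order of C4-C2 at the transition state, 0.29, and that of N7-C9, 0.24, are about the same. The other bonds of the reacting ring show a C4-N1 bond order of 1.31 at the transition state, a C2-C9 bond order of 2.50 and an N1-N7 bond order of 2.27. On the way to the product, C4-C2 has covered 28% of the way to its product bond order, while N7-C9 has covered 22% of the way to its product bond order. The two forming bonds have made 25% of their change in bond order on average, and the structure has a synchronicity of 0.88 at the transition state. So what is the look of this transition state? The blind forecast that the transition state would be early holds: the transition state is early.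

How much charge has crossed between the partners at this point? Partner A has given up 0.08 e of charge at the transition state, and partner B has taken up 0.08 e of charge at the transition state. At one end of the diazo unit you find C4 with a charge of -0.25 e at the reactant end of the path, beside C4 with a charge of -0.14 e at the transition state. At the other end you find N7 with a charge of -0.17 e at the reactant end of the path, beside N7 with a charge of -0.12 e at the transition state.

What does it cost to reach this geometry? What follows is electronic energy at ωB97M-V/def2-TZVP on geometries from B3LYP-D3(BJ)/def2-SVP in the gas phase, with each barrier counted from the complex of the two partners, wherever nothing else is named. Start with the price of bending the two molecules into shape. The electronic distortion energy of partner A at B3LYP-D3(BJ)/def2-SVP in the gas phase, 16.4 kcal/mol, is larger than that of partner B, 11.4 kcal/mol. The 16.4 kcal/mol of electronic energy to distort partner A, the 11.4 kcal/mol of electronic energy to distort partner B and the electronic interaction energy of -15.0 kcal/mol between them add up to the barrier of 12.8 kcal/mol in electronic energy above the separated molecules at B3LYP-D3(BJ)/def2-SVP in the gas phase. Against that stands a barrier that comes to 18.5 kcal/mol above the complex of the two partners, in electronic energy at B3LYP-D3(BJ)/def2-SVP in the gas phase. One caution: in a basis of this size each partner borrows the other's basis functions once the two are close, which lowers the complex and the transition state by a few kcal/mol against the separated molecules (basis-set superposition). And what does a surrounding medium do? The barrier, counted from the separated molecules, rises by 1.5 kcal/mol on the way from the gas phase into the SMD (solvation model based on density) continuum model of acetonitrile, at B3LYP-D3(BJ)/def2-SVP, in electronic energy. The barrier, counted from the separated molecules, rises by 1.4 kcal/mol on the way from the gas phase into the SMD (solvation model based on density) continuum model of toluene, at B3LYP-D3(BJ)/def2-SVP, in electronic energy.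

Across the whole step, the calculation has a reaction energy of -52.6 kcal/mol between the minima at the two ends of the path, in electronic energy at ωB97M-V/def2-TZVP//B3LYP-D3(BJ)/def2-SVP in the gas phase. Last comes the height of the saddle point above the complex.

The calculation gives a barrier that comes to 20.5 kcal/mol above the complex of the two partners, in electronic energy at ωB97M-V/def2-TZVP//B3LYP-D3(BJ)/def2-SVP in the gas phase. The blind forecast of 19.0 kcal/mol for the barrier in electronic energy above the complex of the two partners at ωB97M-V/def2-TZVP//B3LYP-D3(BJ)/def2-SVP in the gas phase turned out 1.5 kcal/mol too low, which counts as a hit.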